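Let us begin with what sits on the reacting atoms in `[CH2:1]=[NH+:8][CH2-:7].CC(=O)N[C:3](C)=[CH2:9]>>CC(=O)N[C@:3]1(C)[CH2:7][NH:8][CH2:1][CH2:9]1`. On the left we have a chain of three atoms: C1 is a methylene end, doubly bonded to N8, which carries a hydrogen and the positive charge, and N8 is joined to C7, another methylene end, with the negative charge. The other partner is an alkene. Its C9 is a bare methylene end, while C3 carries a methyl group and the nitrogen of an acetamide group.

The step drawn here, read from left to right, is a 1,3-dipolar cycloaddition of an azomethine ylide to an alkene. On the right of the arrow, C1 is joined to C9 and C7 is joined to C3, so two bonds form and a five-membered ring closes through N8. C1-N8 drops to a single bond, and C9-C3 drops to a single bond. C3 ends up bonded to the amide nitrogen, the methyl group, C7 and C9.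

At the saddle point of this step the reacting atoms form a ring of five atoms, and its shape is exo, with the methyl group as the reference group. That saddle point and the minima on both sides are optimised at B3LYP-D3(BJ)/def2-SVP, and every other level we discuss here is a single point on those geometries. So we have two questions on the board. How high is the saddle point above the complex of the two partners? And how far does that number differ from one level to another?

Energies are given in electronic energy at B3LYP-D3(BJ)/def2-SVP in the gas phase, unless something else is named, and a barrier is counted from the complex of the two partners.

We take the other levels in turn, starting with the one on the same basis set, where going from B3LYP-D3(BJ)/def2-SVP to B3LYP/def2-SVP//B3LYP-D3(BJ)/def2-SVP, in electronic energy in the gas phase, raises the barrier, counted from the complex of the two partners, by 3.1 kcal/mol. Now the basis set alone changes, and going from B3LYP-D3(BJ)/def2-SVP to B3LYP-D3(BJ)/6-31G(d)//B3LYP-D3(BJ)/def2-SVP, in electronic energy in the gas phase, lowers the barrier, counted from the complex of the two partners, by 1.1 kcal/mol. Then comes another pairing of functional and basis set, and going from B3LYP-D3(BJ)/def2-SVP to PBE0-D3(BJ)/def2-TZVP//B3LYP-D3(BJ)/def2-SVP, in electronic energy in the gas phase, moves the barrier, counted from the complex of the two partners, by 0.5 kcal/mol, which counts as about the same. For the last pairing on our board, going from B3LYP-D3(BJ)/def2-SVP to ωB97M-V/def2-TZVP//B3LYP-D3(BJ)/def2-SVP, in electronic energy in the gas phase, raises the barrier, counted from the complex of the two partners, by 1.3 kcal/mol.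

With the shifts written down, we can turn to the barriers themselves. In the calculation, on the geometries optimised at B3LYP-D3(BJ)/def2-SVP, the saddle point's and those of the minima on both sides, the barrier in electronic energy above the complex of the two partners in the gas phase comes to 7.4 kcal/mol at B3LYP-D3(BJ)/def2-SVP, 10.5 kcal/mol at B3LYP/def2-SVP, 6.3 kcal/mol at B3LYP-D3(BJ)/6-31G(d), 6.9 kcal/mol at PBE0-D3(BJ)/def2-TZVP and 8.7 kcal/mol at ωB97M-V/def2-TZVP.

What about the energy of the step from one end of the path to the other, level by level? The calculation starts us off with a reaction energy in electronic energy between the minima at the two ends of the path at B3LYP-D3(BJ)/def2-SVP in the gas phase that comes to -54.0 kcal/mol. Beside it we write a reaction energy in electronic energy between the minima at the two ends of the path at B3LYP/def2-SVP//B3LYP-D3(BJ)/def2-SVP in the gas phase that comes to -51.6 kcal/mol. Next on the board comes a reaction energy in electronic energy between the minima at the two ends of the path at B3LYP-D3(BJ)/6-31G(d)//B3LYP-D3(BJ)/def2-SVP in the gas phase that comes to -59.3 kcal/mol. Then we add a reaction energy in electronic energy between the minima at the two ends of the path at PBE0-D3(BJ)/def2-TZVP//B3LYP-D3(BJ)/def2-SVP in the gas phase that comes to -62.2 kcal/mol, and the column closes with a reaction energy in electronic energy between the minima at the two ends of the path at ωB97M-V/def2-TZVP//B3LYP-D3(BJ)/def2-SVP in the gas phase that comes to -64.0 kcal/mol.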